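Start with what hangs on the reacting carbons. In the furan `CSc1ccco1`, written with labels as `CS[c:8]1o[cH:9][cH:6][cH:5]1`, C8 carries the methylthio group and sits next to the ring oxygen. C9, on the other side of that oxygen, carries only a hydrogen. In the second molecule, `C=C(C)C=O` or with labels `C[C:4](C=O)=[CH2:3]`, C4 bears both a methyl group and the aldehyde group, and C3 is a plain methylene end.

The product `CS[C@:8]12[CH:5]=[CH:6][C@H:9](O1)[C@:4](C)(C=O)[CH2:3]2` tells which bonds must change. C8-C3 forms and C9-C4 forms. C5-C6 rises to a double bond, and C3-C4, C5-C8 and C6-C9 drop to single bonds. The substituted carbon of the furan therefore ends up joined to the methylene end, and the hydrogen-bearing C9 to the carbon with two substituents. At the saddle point the reacting atoms form a ring of six atoms, and the arrangement is exo, with the aldehyde partner s-cis.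

How high is the barrier for this step? And which barrier does a person mean when quoting one? A convention is needed before any number: energies are given in electronic energy at ωB97M-V/def2-TZVP//B3LYP-D3(BJ)/def2-SVP in the gas phase, unless something else is named, and a barrier is counted from the separated molecules.

For this saddle point the calculation finds a 22.0 kcal/mol barrier in electronic energy above the separated molecules at ωB97M-V/def2-TZVP//B3LYP-D3(BJ)/def2-SVP in the gas phase. That is the bare starting figure, and the other kinds of energy come next, one at a time. With vibrations at rest counted in, there is a 23.3 kcal/mol barrier in electronic energy with zero-point energy above the separated molecules at ωB97M-V/def2-TZVP//B3LYP-D3(BJ)/def2-SVP in the gas phase. The thermal step beyond that leads to a 22.5 kcal/mol barrier in enthalpy above the separated molecules at ωB97M-V/def2-TZVP//B3LYP-D3(BJ)/def2-SVP in the gas phase. What happens on going to free energy? The answer is a 37.5 kcal/mol barrier in free energy (harmonic, 1 atm) above the separated molecules at ωB97M-V/def2-TZVP//B3LYP-D3(BJ)/def2-SVP in the gas phase.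

Soft vibrations can be handled in another way. In the treatment after Grimme, the entropy of each vibration is placed between that of a harmonic oscillator and that of a free rotor, closer to the rotor the softer the vibration is, while zero-point energy and enthalpy stay harmonic. Treated this way, the step has a 37.6 kcal/mol barrier in free energy (low modes after Grimme, 1 atm) above the separated molecules at ωB97M-V/def2-TZVP//B3LYP-D3(BJ)/def2-SVP in the gas phase. The standard state is the remaining choice, and changing it on the harmonic figure yields a 35.6 kcal/mol barrier in free energy (harmonic, 1 M) above the separated molecules at ωB97M-V/def2-TZVP//B3LYP-D3(BJ)/def2-SVP in the gas phase.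

Now keep the geometries and change only the level of theory. Side by side, on the geometries optimised at B3LYP-D3(BJ)/def2-SVP, the saddle point's and those of the minima on both sides, the barrier in electronic energy above the separated molecules in the gas phase comes to 17.0 kcal/mol at B3LYP-D3(BJ)/def2-SVP, 22.3 kcal/mol at B3LYP-D3(BJ)/def2-TZVP, 17.6 kcal/mol at PBE0-D3(BJ)/def2-TZVP, 21.9 kcal/mol at ωB97X-D/6-311+G(d,p) and 22.0 kcal/mol at ωB97M-V/def2-TZVP. Each can be set against the level that produced the geometries. With the basis set alone enlarged, going from B3LYP-D3(BJ)/def2-SVP to B3LYP-D3(BJ)/def2-TZVP//B3LYP-D3(BJ)/def2-SVP, in electronic energy in the gas phase, raises the barrier, counted from the separated molecules, by 5.2 kcal/mol. For the second functional, going from B3LYP-D3(BJ)/def2-SVP to PBE0-D3(BJ)/def2-TZVP//B3LYP-D3(BJ)/def2-SVP, in electronic energy in the gas phase, moves the barrier, counted from the separated molecules, by 0.6 kcal/mol, which counts as about the same. For the third, going from B3LYP-D3(BJ)/def2-SVP to ωB97X-D/6-311+G(d,p)//B3LYP-D3(BJ)/def2-SVP, in electronic energy in the gas phase, raises the barrier, counted from the separated molecules, by 4.9 kcal/mol.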